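Let us start with what stands on the board. One partner is `C#CC`, labelled `C[C:9]#[CH:2]`: C9 carries the methyl group, and C2 is the terminal carbon with its own hydrogen. The other partner is `NCCO`, labelled `N[CH2:7][CH2:5]O`: C7 bears the amino group and the hydrogen H7, while its neighbour C5 bears the hydroxy group and the hydrogen H5. The products are `C=CC` and `N/C=C\O`.

Now the bookkeeping. C9-H5 forms and C2-H7 forms. H5-C5 breaks and H7-C7 breaks. C5-C7 rises to a double bond. The triple bond C9-C2 is drawn as a double bond in the product. The reacting atoms C9, C2, H7, C7, C5 and H5 make up a ring of six atoms at the transition state.

What would one expect from the drawing alone? The forecaster reasoned that no charged intermediate is needed, so both hydrogens should be in flight in a single passage. The forecaster argued that the amino group on C7 should weaken the bond to H7 more than the hydroxy group on C5 should weaken the bond to H5. It reasoned further that the terminal carbon C2 should be the better landing site, since any developing deficiency would then rest on the methyl-bearing C9. From both arguments the forecaster concluded that C2-H7 would change before H5-C5. The forecaster thought that the gain on the alkyne side should be roughly offset by the cost on the other partner, so the transition state should sit in the middle of the path. The forecaster judged that breaking two bonds from saturated carbon to hydrogen should be costly even with the heteroatoms next door.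

Before we walk along the path we fix our conventions: energies are given in electronic energy at B3LYP-D3(BJ)/def2-SVP in the gas phase, unless something else is named, and a barrier is counted from the complex of the two partners. Also, charges are IAO charges and bond orders are Wiberg bond orders in the IAO basis.

We look at the four bonds to the two travelling hydrogens. In the calculation, 25% into the stretch of the path in which the bonds change, the electronic energy at B3LYP-D3(BJ)/def2-SVP in the gas phase stands at 33.4 kcal/mol above the complex of the two partners; C9-H5 is 1.69 Å long (bond order 0.12), C2-H7 is 1.75 Å long (0.11), H5-C5 is 1.12 Å long (0.82), H7-C7 is 1.12 Å long (0.84).

Where along this stretch does the saddle point come? The transition state lies at 49% of the stretch of the path in which the bonds change. On its position, the blind forecast that the transition state would be central holds: judged by how far the bond changes have come, the transition state is central.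

How high is the top? The path's own summit amounts to a 44.8 kcal/mol barrier in electronic energy above the complex of the two partners at B3LYP-D3(BJ)/def2-SVP in the gas phase. A single-point energy on the same geometries yields a 52.8 kcal/mol barrier in electronic energy above the complex of the two partners at ωB97M-V/def2-TZVP//B3LYP-D3(BJ)/def2-SVP in the gas phase. As for the height, the blind forecast of 47.0 kcal/mol for the barrier in electronic energy above the complex of the two partners at B3LYP-D3(BJ)/def2-SVP in the gas phase came out 2.2 kcal/mol too high.

Next we ask about each hydrogen at the top, comparing the bond it leaves with the bond it makes. For H5, at the transition state, H5-C5 and C9-H5 are about equally far along. For H7, at the transition state, H7-C7 and C2-H7 are about equally far along.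

Turning to the sequence: the blind forecast that C2-H7 would change before H5-C5 along the path stays open: the calculation does not settle it. The forecast that the path would run in one stage holds: along the path the bonds change in one stage.

What remains is the product end, where we look at the same four distances once more: 100% into the stretch of the path in which the bonds change, the electronic energy at B3LYP-D3(BJ)/def2-SVP in the gas phase stands at 4.5 kcal/mol above the complex of the two partners; C9-H5 is 1.07 Å long (bond order 0.88), C2-H7 is 1.09 Å long (0.92), H5-C5 is 1.79 Å long (0.05), H7-C7 is 2.02 Å long (0.04).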